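As drawn, `COC[N+:6](=[CH2:4])[CH-:2][C:1](C)=[C:10](C)[CH3:3]>>COC[N:6]([CH3:4])/[CH:2]=[C:1](/C)[C:10](C)=[CH2:3]`, the reactant has a methoxymethyl group on N6, and N6 also carries the methylene carbon C4 and the carbon C2. The step drawn here, read from left to right, is a [1,6] shift of hydrogen from a methyl group, cis to the dipole on the far carbon of the vinyl group, to the methylene end of a vinyl azomethine ylide, giving an N-methyl-1-aminodiene. N6 bears the formal positive charge and is double-bonded to C4, which holds two hydrogens, while C2 bears the formal negative charge and one hydrogen. C2 is joined to C1, which carries a methyl group and is double-bonded to C10. C10 bears two methyl groups; one of them is C3, whose three hydrogens include H3. The chain between the two reacting carbons runs C3, C10, C1, C2, N6, C4. The H3-C3 bond breaks and the H3-C4 bond forms. In the product C4 is a methyl carbon on N6, now an uncharged amine nitrogen, and C3 is a terminal methylene carbon. C3-C10 rises to a double bond and C1-C2 rises to a double bond, while C10-C1 drops to a single bond and N6-C4 drops to a single bond. On geometries from B3LYP-D3(BJ)/def2-SVP throughout: electronic energies in the gas phase, with barriers from the reactant at its lowest located minimum. -0.4 kcal/mol: by so much this step's barrier moves from B3LYP/def2-SVP, 3.2 kcal/mol, to B3LYP-D3(BJ)/def2-SVP, 2.8 kcal/mol. Of its class 127 steps are computed alike: for them that move has a median of -1.5 kcal/mol, and eight of ten lie between -2.2 kcal/mol and -0.2 kcal/mol: this step lies inside that span. For a next step computed alike expect the barrier at B3LYP-D3(BJ)/def2-SVP within 1.3 kcal/mol of its barrier at B3LYP/def2-SVP plus the class's median: for eight of ten or more of the counted steps the allowance was enough. By themselves this step's two barriers differ by 0.4 kcal/mol; after the median is added the sum, 1.7 kcal/mol, stands 1.1 kcal/mol away, within the allowance; on this step the median added makes the miss larger, not smaller. This step is itself among the 127 steps counted.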